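Notes to self on the ring opening of `C[C@H]1C[CH2:2]/[C:9]1=[N:1]\[OH:5]`. Start with what the drawing shows. The reactant is a four-membered carbon ring. C9 is a ring carbon and carries the double bond to N1; N1 carries O5, and O5 carries H5. On one side of C9 sits the ring carbon with the methyl group, on the other side the methylene C2. With labels the reactant is `C[C@H]1C[CH2:2]/[C:9]1=[N:1]\[OH:5]` and the whole change is `C[C@H]1C[CH2:2]/[C:9]1=[N:1]\[OH:5]>>C[C@@H](C[CH3:2])[C:9]#[N+:1][O-:5]`.

What has to happen? C2-C9 breaks, which opens the carbon ring. O5-H5 breaks and C2-H5 forms, turning the methylene C2 into the methyl end of an ethyl group. In the product `[CH3:2]C[C@H](C)[C:9]#[N+:1][O-:5]` C9 is drawn with a triple bond to N1, N1 has a formal positive charge and O5 a formal negative one. The carbon with the methyl group keeps its four neighbours throughout. At the saddle point the reacting atoms C2, C9, N1, O5 and H5 form a ring of five atoms.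

Open questions for these notes. How high is the barrier at the level where the geometries were optimised? What do single points at the other levels give for it, and what for the reaction energy?

Convention before any number: unless something else is named, an energy here is an electronic energy at B3LYP-D3(BJ)/def2-SVP in the gas phase, and a barrier is counted from the minimum at the reactant end of the path. For the climb from the oxime, the optimised structures yield a barrier of 56.9 kcal/mol in electronic energy above the minimum at the reactant end of the path at B3LYP-D3(BJ)/def2-SVP in the gas phase. Between the two ends the same structures yield a reaction energy in electronic energy between the minima at the two ends of the path at B3LYP-D3(BJ)/def2-SVP in the gas phase that comes to -6.0 kcal/mol.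

Next the single points, starting with the sibling level that keeps the basis set. Here the calculation finds a barrier of 57.4 kcal/mol in electronic energy above the minimum at the reactant end of the path at B3LYP/def2-SVP//B3LYP-D3(BJ)/def2-SVP in the gas phase. As for the shift, going from B3LYP-D3(BJ)/def2-SVP to B3LYP/def2-SVP//B3LYP-D3(BJ)/def2-SVP, in electronic energy in the gas phase, moves the barrier, counted from the minimum at the reactant end of the path, by 0.5 kcal/mol, which counts as about the same. The two minima are separated by a reaction energy in electronic energy between the minima at the two ends of the path at B3LYP/def2-SVP//B3LYP-D3(BJ)/def2-SVP in the gas phase that comes to -6.6 kcal/mol.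

Then the remaining level. The single points come out with a barrier of 61.6 kcal/mol in electronic energy above the minimum at the reactant end of the path at ωB97M-V/def2-TZVP//B3LYP-D3(BJ)/def2-SVP in the gas phase. Against the geometry's own level, going from B3LYP-D3(BJ)/def2-SVP to ωB97M-V/def2-TZVP//B3LYP-D3(BJ)/def2-SVP, in electronic energy in the gas phase, raises the barrier, counted from the minimum at the reactant end of the path, by 4.7 kcal/mol. For the ends of the path I note a reaction energy in electronic energy between the minima at the two ends of the path at ωB97M-V/def2-TZVP//B3LYP-D3(BJ)/def2-SVP in the gas phase that comes to 1.3 kcal/mol.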